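`c1ccc([CH2:6][S:8][S@:7](c2cccnc2)=[O:9])cc1`

Start with the drawing. C6 is a benzylic carbon: it carries a phenyl ring, the hydrogen H6 and the sulfur S8. S8 is bonded to a second sulfur, S7, and S7 carries the oxygen O9 and a pyridine ring. The step as drawn is `c1ccc([CH2:6][S:8][S@:7](c2cccnc2)=[O:9])cc1>>c1cncc([S:7][OH:9])c1.c1ccc([CH:6]=[S:8])cc1`. On the right, C6 still has its phenyl ring and S8, while S7 still has its pyridine ring and O9, which now bears the former H6. Reading across the arrow, H6-O9 forms, H6-C6 breaks, S8-S7 breaks, S7-O9 drops to a single bond and C6-S8 rises to a double bond.

The step drawn here, read from left to right, is a syn elimination of a thiosulfinate over five centres, giving a thiocarbonyl compound and a sulfenic acid.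

From the structures one would expect S8-S7 to be the weak point, since a sulfur-sulfur bond should be far weaker than a carbon-sulfur bond. The forecaster reasoned that the phenyl ring should help as H6-C6 stretches, since C6 would stay conjugated with it. The forecaster thought the effects of the pyridine ring would roughly cancel. The forecaster reasoned that O9 reaching over to H6 should still cost energy. On the overall balance, the forecaster argued that the new oxygen-hydrogen bond would be a weak one and that the new carbon-sulfur pi bond would be a poor one. The forecaster concluded that these gains would fail to repay the two bonds lost and that the products should lie above the reactant.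

Now for the height of the climb. Unless the sentence names something else, read every energy as electronic energy at ωB97M-V/def2-TZVP on geometries from B3LYP-D3(BJ)/def2-SVP in the gas phase and every barrier as measured from the reactant at its lowest located minimum. The calculation gives this step a barrier that comes to 27.5 kcal/mol above the reactant at its lowest located minimum, in electronic energy at ωB97M-V/def2-TZVP//B3LYP-D3(BJ)/def2-SVP in the gas phase. The blind forecast of 28.0 kcal/mol for the barrier in electronic energy above the reactant at its lowest located minimum at ωB97M-V/def2-TZVP//B3LYP-D3(BJ)/def2-SVP in the gas phase was 0.5 kcal/mol too high, which counts as a hit.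

The count can also start somewhere else, at the structure that the path itself reaches on the reactant side. Counted from there, the same saddle point has a barrier that comes to 26.5 kcal/mol above the minimum at the reactant end of the path, in electronic energy at ωB97M-V/def2-TZVP//B3LYP-D3(BJ)/def2-SVP in the gas phase.

Next comes the choice of method, with the structures left untouched. One set of structures, the saddle point and the minima on both sides as optimised at B3LYP-D3(BJ)/def2-SVP, gives a barrier in electronic energy above the reactant at its lowest located minimum in the gas phase of 14.8 kcal/mol at B3LYP-D3(BJ)/def2-SVP, 17.6 kcal/mol at B3LYP/6-31G(d), 18.9 kcal/mol at B3LYP-D3(BJ)/6-31G(d), 21.7 kcal/mol at ωB97X-D/6-311+G(d,p) and 27.5 kcal/mol at ωB97M-V/def2-TZVP. Each of these can be set against the level that produced the geometries. Going from B3LYP-D3(BJ)/def2-SVP to B3LYP/6-31G(d)//B3LYP-D3(BJ)/def2-SVP, in electronic energy in the gas phase, raises the barrier, counted from the reactant at its lowest located minimum, by 2.8 kcal/mol. In the same way, going from B3LYP-D3(BJ)/def2-SVP to B3LYP-D3(BJ)/6-31G(d)//B3LYP-D3(BJ)/def2-SVP, in electronic energy in the gas phase, raises the barrier, counted from the reactant at its lowest located minimum, by 4.1 kcal/mol. Likewise, going from B3LYP-D3(BJ)/def2-SVP to ωB97X-D/6-311+G(d,p)//B3LYP-D3(BJ)/def2-SVP, in electronic energy in the gas phase, raises the barrier, counted from the reactant at its lowest located minimum, by 6.9 kcal/mol.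

That leaves the question of where the step leads. The step has a reaction energy that comes to 17.4 kcal/mol between the separate, relaxed molecules of the two sides, in electronic energy at ωB97M-V/def2-TZVP//B3LYP-D3(BJ)/def2-SVP in the gas phase. The blind forecast of 12.0 kcal/mol for the reaction energy in electronic energy between the separate, relaxed molecules of the two sides at ωB97M-V/def2-TZVP//B3LYP-D3(BJ)/def2-SVP in the gas phase was 5.4 kcal/mol too low. The path shows a reaction energy that comes to 6.6 kcal/mol between the minima at the two ends of the path, in electronic energy at ωB97M-V/def2-TZVP//B3LYP-D3(BJ)/def2-SVP in the gas phase. The same path also shows a reaction energy that comes to -5.2 kcal/mol between the minima at the two ends of the path, in electronic energy at B3LYP-D3(BJ)/def2-SVP in the gas phase.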